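`[N-:7]=[N+:4]=[O:6].COC(=O)C1=CC(=O)[CH:1]=[CH:3]C1=O`

Let us draw the ring of atoms in which the bonds change: O6, N4 and N7 from one molecule, C1 and C3 from the other, five atoms closing on one another at the saddle point. The three-atom partner is `[N-:7]=[N+:4]=[O:6]`, with a formal negative charge on N7 and a formal positive charge on N4. The other partner is the quinone ester `COC(=O)C1=CC(=O)[CH:1]=[CH:3]C1=O`, where C1 and C3 are the two hydrogen-bearing carbons of a ring double bond, each of them next to a ketone carbonyl. The ester group stands on the other double bond of that ring, which takes no part in the bond changes.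

Reading the product `COC(=O)C1=CC(=O)[C@@H:1]2[O:6][N:4]=[N:7][C@@H:3]2C1=O`, we see what has to happen. O6-C1 forms and N7-C3 forms. C1-C3 drops to a single bond, and O6-N4 drops to a single bond as well. The formal charges are gone in the product, and a new ring is fused to the old one along C1-C3.

Now we need energies, and here is our convention: energies are given in electronic energy at B3LYP-D3(BJ)/def2-SVP in the gas phase, unless something else is named, and a barrier is counted from the separated molecules. All stationary points were optimised at B3LYP-D3(BJ)/def2-SVP, and every other level is a single point on those structures. How much does the height of this one saddle point depend on the level we name? What does each change of level do to it?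

We take the shifts before the heights, starting with the levels that keep the same exchange-correlation recipe. In the calculation, going from B3LYP-D3(BJ)/def2-SVP to B3LYP/6-31G(d)//B3LYP-D3(BJ)/def2-SVP, in electronic energy in the gas phase, raises the barrier, counted from the separated molecules, by 3.4 kcal/mol. Next, going from B3LYP-D3(BJ)/def2-SVP to B3LYP-D3(BJ)/def2-TZVP//B3LYP-D3(BJ)/def2-SVP, in electronic energy in the gas phase, raises the barrier, counted from the separated molecules, by 3.4 kcal/mol. Turning to the next name on our board, going from B3LYP-D3(BJ)/def2-SVP to PBE0-D3(BJ)/def2-TZVP//B3LYP-D3(BJ)/def2-SVP, in electronic energy in the gas phase, raises the barrier, counted from the separated molecules, by 2.0 kcal/mol. Two levels remain, and for the one with the Pople-type basis, going from B3LYP-D3(BJ)/def2-SVP to ωB97X-D/6-311+G(d,p)//B3LYP-D3(BJ)/def2-SVP, in electronic energy in the gas phase, raises the barrier, counted from the separated molecules, by 4.2 kcal/mol. For its companion, going from B3LYP-D3(BJ)/def2-SVP to ωB97X-D/def2-TZVP//B3LYP-D3(BJ)/def2-SVP, in electronic energy in the gas phase, raises the barrier, counted from the separated molecules, by 7.3 kcal/mol.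

How high, then, does the saddle point stand at each of these levels? Written out along the board, with the saddle point and the minima on both sides kept as optimised at B3LYP-D3(BJ)/def2-SVP, the barrier in electronic energy above the separated molecules in the gas phase comes to 25.7 kcal/mol at B3LYP-D3(BJ)/def2-SVP, 29.1 kcal/mol at B3LYP/6-31G(d), 29.1 kcal/mol at B3LYP-D3(BJ)/def2-TZVP, 27.7 kcal/mol at PBE0-D3(BJ)/def2-TZVP, 29.9 kcal/mol at ωB97X-D/6-311+G(d,p) and 33.0 kcal/mol at ωB97X-D/def2-TZVP.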